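A: The forecaster's first thought went to this drawing: `Fc1cc(F)cc(-c2cnc[c:9]([N:3]=[N+:5]=[N-:1])[n:8]2)c1>>Fc1cc(F)cc(-c2cnc[c:9]3[n:3][n:5][n:1][n:8]23)c1`. It reasoned that the ring nitrogen N8 should attack the terminal nitrogen N1 of the azide group on C9.

B: As drawn, from left to right, this step is an azide-tetrazole ring closure. What is joined to what in the drawing?

A: The azide group stands on C9, and N8 is the ring atom next to C9. The difluorophenyl group stands on the other carbon beside N8. One bond forms, N8-N1. The drawn product has a five-membered ring fused to the six-membered ring.

B: What stands in the way of that new bond?

A: The forecaster reasoned that the azide must rotate until N1 points toward N8. It reasoned that the azide would also have to bend at N5, and that this should cost energy ahead of any bonding relief.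

B: And what of N8 itself?

A: The forecaster judged N8 a weakened nucleophile. It expected the second ring nitrogen and the difluorophenyl group to deplete N8 and to push the barrier up.

B: Is anything pulling the other way?

A: The forecaster expected the new ring of the product to help, and it thought the orbital overlap favourable. The forecaster concluded on one figure for the barrier.

B: And the transition state?

A: The forecaster reasoned that the N8-N1 distance should lie midway between the separation in the rotated reactant and the final bond length. It expected a central transition state.

B: Then on to the calculation. What frame does it use?

A: The setting, unless another is named: electronic energy, ωB97M-V/def2-TZVP//B3LYP-D3(BJ)/def2-SVP, the gas phase, with a barrier measured from the minimum at the reactant end of the path. The saddle point has a single imaginary frequency of 311i cm-1, and the path runs in one stage.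

B: How high is the climb to it?

A: The calculation gives a barrier of 21.3 kcal/mol in electronic energy above the minimum at the reactant end of the path at ωB97M-V/def2-TZVP//B3LYP-D3(BJ)/def2-SVP in the gas phase. The blind forecast of 22.0 kcal/mol for the barrier in electronic energy above the minimum at the reactant end of the path at ωB97M-V/def2-TZVP//B3LYP-D3(BJ)/def2-SVP in the gas phase proved 0.7 kcal/mol too high, which counts as a hit.

B: And the balance between the two ends?

A: The step comes with a reaction energy of -0.7 kcal/mol in electronic energy between the minima at the two ends of the path at ωB97M-V/def2-TZVP//B3LYP-D3(BJ)/def2-SVP in the gas phase.

B: What does the forming bond look like at the saddle point?

A: The optimised structure has N8-N1 measuring 1.93 Å at the transition state. The forecast of 2.00 Å for N8-N1 proved 0.07 Å too long, which counts as a hit. The path then ends with N8-N1 measuring 1.35 Å at the product end of the path. By bond order is meant the Wiberg bond order in the IAO basis, by charge the IAO charge, at B3LYP-D3(BJ)/def2-SVP.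

B: Then how far has the new bond come, and what has happened along the azide?

A: At the saddle point the calculation finds an N8-N1 bond order of 0.50 at the transition state, beside a C9-N3 bond order of 1.22 and an N5-N1 bond order of 2.05. N8-N1 has made 41% of its change in bond order.

B: What do the two joining atoms carry?

A: One of them shows N8 with a charge of -0.31 e at the reactant end of the path, then N8 with a charge of -0.16 e at the transition state. The other shows N1 with a charge of -0.12 e at the reactant end of the path, then N1 with a charge of -0.08 e at the transition state.

B: Where on the path does all this place the saddle point?

A: The blind forecast that the transition state would be central holds: the transition state is central.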